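Here is today's step, and please read it from left to right: `O=[C:4](O)[CH:5](O)O.O=[C:8]=[CH2:2]>>O=[C:8]([CH2:2][C:4](=O)O)[CH:5](O)O`. On seeing these structures the forecaster thought of an insertion into a carbon-carbon single bond. Let us name the players: partner A is `O=[C:4](O)[CH:5](O)O`, which bears C4 and C5, and partner B is `[CH2:2]=[C:8]=O`, which bears C2 and C8. Now read the drawing with me. In partner A, C4 is the carboxyl carbon, and C5, bonded to it, bears two hydroxyl groups and one hydrogen. In partner B, C8 is the central carbon with its oxygen, and C2 is the methylene end. In the product, C8 is bonded to both C5 and C2, and C4 is bonded to C2. C5-C4 breaks, C5-C8 forms, C2-C4 forms, and C2-C8 drops to a single bond. Two bonds form and one breaks, and the reacting atoms C2, C8, C5 and C4 make up a ring of four atoms at the transition state.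

What would you make of this with nothing but the drawing? The forecaster reasoned that C8 would be strongly electrophilic. It reasoned that the two oxygens on C5 would push electron density toward C8. The C5-C8 contact should then run ahead of the rest, and it should be the more advanced of the two forming bonds. What about the group that has to move? The forecaster judged the carboxyl group a poor migrating group. C4 would have no lone pair for bridging, and it would have to arrive at a methylene end that the forecaster thought relatively electron-rich. The forecaster argued that breaking a carbon-carbon sigma bond inside a four-membered arrangement would be costly. It expected that cost to set the barrier. How would the saddle point look? The forecaster pictured C5-C8 as the shorter of the two new contacts, with C2-C4 lagging. It expected both new bonds to be partly made and C5-C4 to be stretched but not gone. The forecaster concluded that the transition state would be central, neither clearly early nor clearly late.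

Now we leave the drawing and open the calculation. The saddle point has a single imaginary frequency of 649i cm-1. Take the new bond that joins the partners at C5. The finished bond stands at C5-C8 at 1.54 Å at the product end of the path, and the saddle point shows C5-C8 at 2.54 Å at the transition state. The forecast of 2.05 Å for C5-C8 was 0.49 Å too short. What about the other new bond, the one at C4? You find C2-C4 at 1.51 Å at the product end of the path, and the saddle point shows C2-C4 at 1.60 Å at the transition state. The forecast of 2.25 Å for C2-C4 was 0.65 Å too long. And the bond that breaks? Its story runs from C5-C4 at 1.55 Å at the reactant end of the path to C5-C4 at 2.00 Å at the transition state. What moves in the imaginary mode? Of the stretching of the three forming and breaking bonds in the imaginary mode, C5-C4 makes up 56%, and of the stretching of the three forming and breaking bonds in the imaginary mode, C5-C8 makes up 34%.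

How far has each bond come? Note for what comes next that the charges are IAO charges and the bond orders are of Wiberg's kind, in the IAO basis, at B3LYP-D3(BJ)/def2-SVP. The saddle point carries C5-C8 with a bond order of 0.14 at the transition state, C2-C4 with a bond order of 0.77 and C5-C4 with a bond order of 0.47. C5-C8 has covered 15% of the way to its product bond order, while C2-C4 has covered 80% of the way to its product bond order. The blind forecast that C5-C8 would run ahead of C2-C4 does not hold. C5-C4 has covered 48% of the way to its product bond order. The same structure has a synchronicity of 0.66 at the transition state. On average the three forming and breaking bonds stand at 48% of their change in bond order at the transition state. The blind forecast that the transition state would be central holds: this is a central transition state. How does the change unfold? Along the path the bonds change in one stage. On the sequence, along the path C2-C4 changes before C5-C8.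

Where does the charge go? Partner A has taken up 0.43 e of charge at the transition state, and partner B has given up 0.43 e of charge at the transition state. Compare -0.50 e on C2 at the reactant end of the path with -0.34 e on C2 at the transition state. Then compare 0.22 e on C5 at the reactant end of the path with 0.08 e on C5 at the transition state. And the frontier orbitals? The gap from the HOMO of partner A to the LUMO of partner B at B3LYP-D3(BJ)/def2-SVP, 6.8 eV, is larger than the gap from the HOMO of partner B to the LUMO of partner A at B3LYP-D3(BJ)/def2-SVP, 6.3 eV.

That leaves the energy, the part of the story you have been waiting for. For everything from here on, energies are given in electronic energy at ωB97M-V/def2-TZVP//B3LYP-D3(BJ)/def2-SVP in the gas phase, unless something else is named, and a barrier is counted from the complex of the two partners. What does it cost to bring the two molecules into the saddle-point shape? The electronic distortion energy of partner A at B3LYP-D3(BJ)/def2-SVP in the gas phase, 74.9 kcal/mol, is larger than that of partner B, 12.3 kcal/mol. Against that stands an electronic interaction energy of -19.0 kcal/mol between the two distorted partners at the transition state at B3LYP-D3(BJ)/def2-SVP in the gas phase. The step as a whole comes with a reaction energy of -24.1 kcal/mol in electronic energy between the minima at the two ends of the path at ωB97M-V/def2-TZVP//B3LYP-D3(BJ)/def2-SVP in the gas phase. How high is the pass on the way there? One figure is a barrier in electronic energy above the separated molecules at B3LYP-D3(BJ)/def2-SVP in the gas phase that comes to 68.3 kcal/mol. The figure to keep in mind is a barrier in electronic energy above the complex of the two partners at ωB97M-V/def2-TZVP//B3LYP-D3(BJ)/def2-SVP in the gas phase that comes to 74.7 kcal/mol. The blind forecast of 46.0 kcal/mol for the barrier in electronic energy above the complex of the two partners at ωB97M-V/def2-TZVP//B3LYP-D3(BJ)/def2-SVP in the gas phase was 28.7 kcal/mol too low.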